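`COC[C:4]1=[C:7](OC)[CH2:3][S:9](=O)(=O)[CH2:5]1`

The bonds to watch are C3-S9, C5-S9, C3-C7, C4-C5 and C7-C4, in this reaction: `COC[C:4]1=[C:7](OC)[CH2:3][S:9](=O)(=O)[CH2:5]1>>COC[C:4]([C:7](OC)=[CH2:3])=[CH2:5].O=[S:9]=O`. As drawn, from left to right, this step is a cheletropic loss of sulfur dioxide from a 3-sulfolene to a diene. The starting material `COC[C:4]1=[C:7](OC)[CH2:3][S:9](=O)(=O)[CH2:5]1` is a single neutral molecule built on a five-membered ring of four carbons and one sulfur. Going round the ring, the atoms are C4, C7, C3, S9 and C5, and C5 is bonded back to C4. The sulfur S9 carries two oxygens, each on a double bond, and is bonded to two methylene carbons, C3 and C5. The ring double bond joins C4 and C7. Neither of these two carbons carries a hydrogen: C7 bears a methoxy group and C4 bears a methoxymethyl group. The two sides of the ring differ as drawn. C3 is attached to the carbon with the methoxy group, and C5 is attached to the carbon with the methoxymethyl group. Two bonds break, C3-S9 and C5-S9, and both belong to the same step as drawn. The sulfur takes its two oxygens with it, and those two sulfur-oxygen bonds stay as drawn. Among the carbons, C3-C7 rises to a double bond, C4-C5 rises to a double bond, and C7-C4 drops to a single bond. No hydrogen moves, and each ether group stays on its carbon. The ring is open in the diene `[CH2:5]=[C:4](COC)[C:7](=[CH2:3])OC`, with C3 and C5 as its two methylene ends. The other product, `O=[S:9]=O`, is S9 with its two oxygens. Counted from the reactant at its lowest located minimum; in this class one molecule passes through the saddle point; all at B3LYP-D3(BJ)/def2-SVP, geometries and harmonic frequencies too, as an ideal gas at 298.15 K and 1 atm. A Gibbs free energy of activation adds to the electronic barrier the changes in zero-point energy, thermal enthalpy and, times minus the temperature, entropy. 17.5 kcal/mol in electronic energy, 15.8 kcal/mol in free energy: a correction of -1.7 kcal/mol. The entropy term alone comes to -0.2 kcal/mol: a single molecule keeps its translation and nearly all its rotation on the way to the saddle point. In the 488 reactions counted for this class the median correction is -2.6 kcal/mol, four in five from -3.3 kcal/mol to -1.8 kcal/mol; here it lies over that range. For a further reaction of the class: its electronic barrier less 2.6 kcal/mol, margin 0.8 kcal/mol: enough in at least four of five counted reactions. Here: 17.5 kcal/mol less 2.6 kcal/mol leaves 14.9 kcal/mol, against 15.8 kcal/mol computed: 0.9 kcal/mol apart, outside the margin. B3LYP-D3(BJ)/def2-SVP puts this step's electronic barrier too low: on the same geometries ωB97M-V/def2-TZVP gives 31.8 kcal/mol.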